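Student: How close can somebody come to the barrier and the transition state of this ring closure from the drawn structures alone?

A fair way to answer is to take a forecast made just so and set it beside the calculation. The forecaster could see the two structures, the bonds that change, the level of theory and the medium. It saw no energy, no distance and no bond order.

What anyone can read off the drawing is this. The reactant `C=[C-:6]/[N:2]=[N:9]/[CH:4]=[NH2+]` is an open chain. C6 bears a formal negative charge and a methylene end. C6 is joined to N2, N2 to N9, N9 to C4, and C4 carries the positively charged nitrogen group. In the product `C=[C:6]1[N:2]=[N:9][CH:4]1N` the new bond C4-C6 closes a ring of four atoms, the methylene end still stands on C6, and an amino group sits on C4. No formal charge is left.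

The forecaster reasoned that the step is the attack of a carbanion on an iminium carbon, that the two charges cancel as the bond forms, and that this cancelling is the main driving force. To the forecaster, separated charges in the gas phase were a costly arrangement, so the closure should run strongly toward the product. It reasoned that both ends are somewhat stabilised by their neighbours, so that some barrier should remain. The cost of pinching the chain into a small ring was expected to fall due mostly beyond the transition state. From this the forecaster concluded that the climb would be slight, that the forming bond would still be well stretched at the top, and that the transition state would lie early.

Now the calculation, beginning with geometry. At the saddle point the reacting atoms form a ring of four atoms, and the optimised structure has a C4-C6 distance of 1.98 Å at the transition state. On that length, the forecast of 2.20 Å for C4-C6 was 0.22 Å too long. For reference, the closed ring shows a C4-C6 distance of 1.54 Å at the product end of the path.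

How far has the bonding come at that point? A word on terms: by bond order is meant the Wiberg bond order in the IAO basis, by charge the IAO charge, at B3LYP-D3(BJ)/def2-SVP. The new bond appears with a C4-C6 bond order of 0.47 at the transition state, and C4-C6 stands at 46% of its change in bond order. Around the ring one finds an N2-C6 bond order of 1.41, a C4-N9 bond order of 1.23 and an N9-N2 bond order of 1.52. The path runs in one stage. As to where the saddle point lies along the path, the blind forecast that the transition state would be early does not hold: this is a central transition state.

That leaves the energies, and here barriers are counted from the minimum at the reactant end of the path; unless something else is named they are given in electronic energy, in the gas phase, at ωB97M-V/def2-TZVP//B3LYP-D3(BJ)/def2-SVP. Between the two ends the calculation finds a reaction energy of 13.1 kcal/mol in electronic energy between the minima at the two ends of the path at ωB97M-V/def2-TZVP//B3LYP-D3(BJ)/def2-SVP in the gas phase. At this level the closure is uphill, so the forecast that it would run strongly toward the product does not hold. The climb itself comes out as a barrier of 39.4 kcal/mol in electronic energy above the minimum at the reactant end of the path at ωB97M-V/def2-TZVP//B3LYP-D3(BJ)/def2-SVP in the gas phase. The blind forecast of 6.0 kcal/mol for the barrier in electronic energy above the minimum at the reactant end of the path at ωB97M-V/def2-TZVP//B3LYP-D3(BJ)/def2-SVP in the gas phase was 33.4 kcal/mol too low.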